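Look at the two molecules as drawn before anything else. The first is `c1coc([C:3]([CH:2]=[CH2:8])=[O:4])c1`. Its carbonyl carbon C3 carries a furyl ring on one side and a vinyl group on the other, and the chain you should follow runs from the methylene end C8 through C2 and C3 to the carbonyl oxygen O4. The second is `C1C[CH:6]=[CH:7]O1`, a ring of five atoms in which the double bond C6-C7 has the ring oxygen attached directly to C7, while C6 is joined to a methylene group of the ring. What has to happen to reach `c1coc([C:3]2=[CH:2][CH2:8][C@@H:6]3CCO[C@@H:7]3[O:4]2)c1`? C8-C6 forms and O4-C7 forms. Inside the chain, C8-C2 drops to a single bond, C2-C3 rises to a double bond, C3-O4 drops to a single bond, and in the other partner C6-C7 drops to a single bond. At the transition state the reacting atoms form a ring of six, and the shape is endo.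

What would someone say who has only these drawings? The forecaster reasoned that the ring oxygen pushes electron density onto C6. It thought that C8 would be the electrophilic end of the vinyl ketone, so the contact of these two carbons should come before the closure at oxygen. The forecaster argued that a charge-separated intermediate would not be a stationary point in the gas phase, so it expected one continuous event. For the barrier it expected a moderate value for a furyl ketone meeting an enol ether. The forecaster judged that one advanced bond and one delayed bond should put the transition state in a central position.

Now walk the path. Two conventions come before the numbers: what follows is electronic energy at B3LYP-D3(BJ)/def2-SVP in the gas phase wherever nothing else is named, with each barrier counted from the complex of the two partners, and bond orders are Wiberg bond orders in the IAO basis. Where do the four end atoms stand at the reactant end? In the calculation, at 3% of the stretch of the path in which the bonds change the electronic energy at B3LYP-D3(BJ)/def2-SVP in the gas phase is 8.2 kcal/mol above the complex of the two partners, with C8-C6 at 2.54 Å (bond order 0.08), O4-C7 at 2.63 Å (0.04). Keep your eye on both new contacts and move to the middle of the stretch, where at 50% of that stretch the energy is 14.4 kcal/mol, with C8-C6 at 1.78 Å (bond order 0.74), O4-C7 at 2.30 Å (0.29). Compare the two points for yourself, bond by bond.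

Which of the new bonds goes ahead? On the sequence: the blind forecast that C8-C6 would change before O4-C7 along the path holds: along the path C8-C6 changes before O4-C7. The forecast that the path would run in one stage holds: the path has a single stage. How high is the top of the profile? The path's own summit amounts to a barrier of 17.7 kcal/mol in electronic energy above the complex of the two partners at B3LYP-D3(BJ)/def2-SVP in the gas phase, and a single-point energy on the same geometries gives a barrier of 22.0 kcal/mol in electronic energy above the complex of the two partners at ωB97M-V/def2-TZVP//B3LYP-D3(BJ)/def2-SVP in the gas phase. As for the height, the blind forecast of 18.0 kcal/mol for the barrier in electronic energy above the complex of the two partners at B3LYP-D3(BJ)/def2-SVP in the gas phase came out 0.3 kcal/mol too high, which counts as a hit. And where along the stretch is that summit? Regarding its place, the blind forecast that the transition state would be central does not hold: judged by how far the bond changes have come, the transition state is early.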